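Bonds to make and break in `C=C(c1ccccc1F)/[CH:3]=[CH:4]\[CH:7]=[CH:9]/[CH3:6]>>C=C(c1ccccc1F)[CH2:3]/[CH:4]=[CH:7]\[CH:9]=[CH2:6]`: H6-C3 forms and H6-C6 breaks. C6 is the methyl carbon at one end of the chain. C3 sits at the other end of the stretch C6, C9, C7, C4, C3, bonded to the carbon that carries the fluorinated benzene ring and the methylene group. In the product C3 is a saturated carbon holding the former H6, and C6 is a terminal methylene. The double bonds move along the stretch: C4-C3 drops to a single bond, C7-C4 rises to a double bond, C9-C7 drops to a single bond and C6-C9 rises to a double bond.

The step drawn here, read from left to right, is a [1,5]-sigmatropic hydrogen shift.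

The saddle point and the minima on both sides were optimised at B3LYP-D3(BJ)/def2-SVP, in gas phase, and every other level here is a single point on those geometries. Open questions for later me: how high is the barrier at each level, what is the reaction energy at each level, and how far does each number sit from the one at the geometry's own level?

What follows is electronic energy at B3LYP-D3(BJ)/def2-SVP in the gas phase wherever nothing else is named, with each barrier counted from the reactant at its lowest located minimum. The reference for everything below is a barrier of 38.4 kcal/mol in electronic energy above the reactant at its lowest located minimum at B3LYP-D3(BJ)/def2-SVP in the gas phase. Removing the dispersion term leaves a barrier of 40.1 kcal/mol in electronic energy above the reactant at its lowest located minimum at B3LYP/def2-SVP//B3LYP-D3(BJ)/def2-SVP in the gas phase. With the dispersion term back and the basis set changed, the saddle point lies at a barrier of 39.6 kcal/mol in electronic energy above the reactant at its lowest located minimum at B3LYP-D3(BJ)/6-31G(d)//B3LYP-D3(BJ)/def2-SVP in the gas phase. Staying on that basis set, the next level gives a barrier of 39.6 kcal/mol in electronic energy above the reactant at its lowest located minimum at M06-2X/6-31G(d)//B3LYP-D3(BJ)/def2-SVP in the gas phase. Two levels remain, both on one further basis set. The first of them has a barrier of 37.5 kcal/mol in electronic energy above the reactant at its lowest located minimum at PBE0-D3(BJ)/def2-TZVP//B3LYP-D3(BJ)/def2-SVP in the gas phase. The second has a barrier of 40.4 kcal/mol in electronic energy above the reactant at its lowest located minimum at ωB97M-V/def2-TZVP//B3LYP-D3(BJ)/def2-SVP in the gas phase.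

Now the two ends of the step, with the same levels in the same order. The reference here is a reaction energy of 3.2 kcal/mol in electronic energy between the separate, relaxed molecules of the two sides at B3LYP-D3(BJ)/def2-SVP in the gas phase. Next come a reaction energy of 3.7 kcal/mol in electronic energy between the separate, relaxed molecules of the two sides at B3LYP/def2-SVP//B3LYP-D3(BJ)/def2-SVP in the gas phase and a reaction energy of 3.3 kcal/mol in electronic energy between the separate, relaxed molecules of the two sides at B3LYP-D3(BJ)/6-31G(d)//B3LYP-D3(BJ)/def2-SVP in the gas phase. Then the list continues with a reaction energy of 2.0 kcal/mol in electronic energy between the separate, relaxed molecules of the two sides at M06-2X/6-31G(d)//B3LYP-D3(BJ)/def2-SVP in the gas phase. The calculation closes the list with a reaction energy of 3.8 kcal/mol in electronic energy between the separate, relaxed molecules of the two sides at PBE0-D3(BJ)/def2-TZVP//B3LYP-D3(BJ)/def2-SVP in the gas phase and a reaction energy of 1.3 kcal/mol in electronic energy between the separate, relaxed molecules of the two sides at ωB97M-V/def2-TZVP//B3LYP-D3(BJ)/def2-SVP in the gas phase.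

Back to the saddle point, each level now set against the geometry's own. The dispersion term gets its own entry: at B3LYP-D3(BJ)/def2-SVP, in electronic energy, the D3(BJ) dispersion term lowers the barrier, counted from the reactant at its lowest located minimum, by 1.7 kcal/mol. Then the basis set: in electronic energy in the gas phase, the change from B3LYP-D3(BJ)/def2-SVP to B3LYP-D3(BJ)/6-31G(d)//B3LYP-D3(BJ)/def2-SVP raises the barrier, counted from the reactant at its lowest located minimum, by 1.2 kcal/mol. On to the next level: in electronic energy in the gas phase, the change from B3LYP-D3(BJ)/def2-SVP to M06-2X/6-31G(d)//B3LYP-D3(BJ)/def2-SVP raises the barrier, counted from the reactant at its lowest located minimum, by 1.2 kcal/mol. For the first of the remaining pair, in electronic energy in the gas phase, the change from B3LYP-D3(BJ)/def2-SVP to PBE0-D3(BJ)/def2-TZVP//B3LYP-D3(BJ)/def2-SVP moves the barrier, counted from the reactant at its lowest located minimum, by 0.9 kcal/mol, which counts as about the same. For the second, in electronic energy in the gas phase, the change from B3LYP-D3(BJ)/def2-SVP to ωB97M-V/def2-TZVP//B3LYP-D3(BJ)/def2-SVP raises the barrier, counted from the reactant at its lowest located minimum, by 2.0 kcal/mol.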